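Take the two structures as drawn and put them side by side. In `C/[N:3]=[N+:1](\C)[N-:8]C` you have a chain of three nitrogens: N3 carries a methyl group and a double bond to N1, N1 carries a methyl group and the formal positive charge, and N8 carries a methyl group and the formal negative charge. Its partner, `[CH:7]#[C:4]C(F)(F)F`, has a triple bond between C4 and C7, with the trifluoromethyl group on C4 and a hydrogen on C7.

Now look at `C/[N:3]=[N+:1](\C)[N-:8]C(=O)OC`. What has changed? One group: the methyl group on N8 gives way to a methoxycarbonyl group, and the partner stays as it was. Where does that group sit? Directly on a reacting atom. N8-C4 forms in this step, N3-C7 forms at the other end of the chain, and the five-membered ring of `CN1C=C(C(F)(F)F)N(C)N1C` closes.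

You have three questions to take along. What does the swap do to the barrier? What happens at N8, the atom that carries the new group? And what happens at N3 and at C4, the atoms at the far ends of the two new bonds?

A word on the energies: what follows is electronic energy at ωB97M-V/def2-TZVP on geometries from B3LYP-D3(BJ)/def2-SVP in the gas phase wherever nothing else is named, with each barrier counted from the separated molecules. How high is the barrier in each member? From the methyl member to the methoxycarbonyl member the barrier in electronic energy above the separated molecules at ωB97M-V/def2-TZVP//B3LYP-D3(BJ)/def2-SVP in the gas phase goes down by 8.4 kcal/mol, from 19.2 kcal/mol to 10.8 kcal/mol. What of the energies from the method behind the geometries? The barrier in electronic energy above the separated molecules at B3LYP-D3(BJ)/def2-SVP in the gas phase for the methyl member, 14.3 kcal/mol, is higher than that for the methoxycarbonyl member, 3.8 kcal/mol.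

Now to the transition states, and a word on the quantities there: charges are IAO charges and bond orders are Wiberg bond orders in the IAO basis, at B3LYP-D3(BJ)/def2-SVP. Where on the path do they stand? The transition state is early in both members. How do the two forming bonds compare between the members, and the charge on C7? The two members are about the same in the mean share of their change in bond order that the two forming bonds have made, the charge on C7 and the synchronicity, all at the transition state.

Spend your attention on what differs. Start at the atom that carries the new group. What charge sits on N8? The charge on N8 at the transition state of the methoxycarbonyl member, -0.24 e, is more negative than that at the transition state of the methyl member, -0.21 e. Go along the chain to N3, the nitrogen at the other end: the charge on N3 at the transition state of the methyl member, -0.21 e, is more negative than that at the transition state of the methoxycarbonyl member, -0.16 e. Where does each reaction end? The reaction energy in electronic energy between the separate, relaxed molecules of the two sides at ωB97M-V/def2-TZVP//B3LYP-D3(BJ)/def2-SVP in the gas phase for the methyl member, -60.1 kcal/mol, is higher than that for the methoxycarbonyl member, -66.4 kcal/mol.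

One atom remains: C4, the partner of N8 in the new bond and the carbon that holds the trifluoromethyl group. The charge on C4 at the transition state of the methyl member, -0.14 e, is more negative than that at the transition state of the methoxycarbonyl member, -0.09 e. Does the charge on C4 go along with the barrier here?

In this pair the lower barrier in electronic energy above the separated molecules at ωB97M-V/def2-TZVP//B3LYP-D3(BJ)/def2-SVP in the gas phase goes with the less negative charge on C4 at the transition state.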